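What happens to the atoms in this step, and where does it stand in its class?

Let us begin with the groups at the reacting atoms in `O=[C:1]=[C:9](F)F.CO[C:5]#[CH:3]>>CO[C:5]1=[CH:3][C:9](F)(F)[C:1]1=O`: two fluorine atoms sit on C9, an oxygen on C1, a methoxy group on C5 and one hydrogen on C3. The step drawn here, read from left to right, is a [2+2] cycloaddition of a ketene with an alkyne to a cyclobutenone.

The left-hand side holds two molecules. One is the ketene, in which C1 stands between the oxygen and C9 with a double bond to each. The other is the alkyne, in which a triple bond joins C5 to C3, the end carbon of the molecule. The right-hand side holds one molecule, the cyclobutenone, a four-membered ring that runs C1, C5, C3, C9 and back to C1. Two new bonds join the molecules: C9-C3 forms, and C1-C5 forms. C9-C1 drops to a single bond. C5-C3, a triple bond in the alkyne, is a double bond in the ring.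

Electronic energies in the gas phase are used throughout; a reaction energy is the difference between the separate, relaxed molecules of the two sides; the two levels differ in how the energy is computed, not in the structures: the geometries are those of B3LYP-D3(BJ)/def2-SVP. From B3LYP/def2-SVP to B3LYP-D3(BJ)/def2-SVP this step's reaction energy goes from -80.0 kcal/mol to -84.2 kcal/mol; that is a shift of -4.2 kcal/mol. Within the class, over 108 counted steps, the median shift is -6.2 kcal/mol, with eight of ten between -8.9 kcal/mol and -4.2 kcal/mol; this step is among those counted and lies at the upper end of that span. For a further step in this class, its reaction energy at B3LYP/def2-SVP less 6.2 kcal/mol stands for the one at B3LYP-D3(BJ)/def2-SVP, usually to within 2.7 kcal/mol (how far that span reaches from its median); that margin is on the change of level alone. This step by the rule: -80.0 kcal/mol less 6.2 kcal/mol comes to -86.2 kcal/mol; the calculation at B3LYP-D3(BJ)/def2-SVP has -84.2 kcal/mol, a gap of 2.0 kcal/mol, inside the margin; the rule aside, 4.2 kcal/mol separates the value at B3LYP/def2-SVP from the value at B3LYP-D3(BJ)/def2-SVP.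

How often such an estimate holds was counted on some computed cases of the class; for further cases it may hold less often.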